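What could the forecaster see? It saw the structures, the two bonds that change, the level, the medium and the question; it saw no number of the calculation. The step as drawn is this: `[CH2:4]=[CH:10][CH2:6][O:1][c:5]1c(S[C@H]2[C@H](O)[C@H]([C@H](O)[C@H](O2)CO)O)c2c(C[C@@H]([C@H](O2)c2cc(c(O)c(O)c2)O)O)[c:9](O)[cH:3]1>>O1C2C(=[C:9]([C@@H:3]([C:5](=[O:1])C=2S[C@@H]2O[C@H](CO)[C@H]([C@@H]([C@H]2O)O)O)[CH2:4][CH:10]=[CH2:6])O)C[C@@H]([C@H]1c1cc(c(O)c(O)c1)O)O`. The drawing shows a Claisen rearrangement of an allyl aryl ether.

What can be read off the drawing? In the reactant, O1 joins the ring carbon C5 to a chain of C6, C10 and C4. C3 is a ring carbon bearing hydrogen, bonded to C5 and C9, and C9 bears a hydroxyl group. As drawn, C4-C3 forms and C6-O1 breaks. In the product, O1-C5 rises to a double bond and C10-C6 becomes a double bond. C4-C10 turns into a single bond, and so do C5-C3 and C3-C9. What the drawing cannot tell is the height of the barrier or the length of those two bonds at the saddle point.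

The forecaster reasoned from the barrier of the parent allyl aryl ether. The forecaster expected the hydroxyl group on C9 to raise the electron density at C3. The forecaster thought that the ring oxygen and the sulfur substituent would add further donation. The forecaster judged that the thioglycoside next to O1 might push the allyl group toward C3. The forecaster concluded that these effects would lower the barrier slightly. The forecaster reasoned that the polar transition state would gain no extra stabilisation in the gas phase. The forecaster pictured a somewhat dissociative transition state, with the carbon-oxygen bond well stretched and the new carbon-carbon bond long. The forecaster expected the forming bond to be the longer of the two. The forecaster reasoned that donation from the ring would add bond-breaking character. The forecaster guessed one value for the barrier and one for each of the two lengths.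

What stands behind the numbers that can test this? The origin of the energies and coordinates is the neural network potential OrbMol v2. Barriers start from the path's first minimum, as gas-phase electronic energy.

How large is the barrier? The computation gives a barrier of 33.6 kcal/mol. The blind guess of 33.5 kcal/mol for the barrier lies 0.1 kcal/mol under the calculated value. A single initial conformer stands behind the barrier.

And the balance between reactant and product? The computed step has a reaction energy of 2.0 kcal/mol from one end of the path to the other.

What has to be known about the bonds around the reacting atoms? Wiberg bond orders are those of GFN2-xTB. At C3, the saddle point shows a bond order of 1.20 for C5-C3 at the transition state and a bond order of 1.23 for C3-C9. The carbonyl bond has a bond order of 1.39 for O1-C5. Within the chain, the same structure has a bond order of 1.45 for C10-C6 and a bond order of 1.49 for C4-C10.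

What of the bond that breaks? The saddle point carries a bond order of 0.35 for C6-O1. The optimised structures give a C6-O1 separation of 1.44 Å in the path's first minimum and a C6-O1 distance of 2.03 Å at the saddle. The guess of 2.15 Å for C6-O1 is 0.12 Å longer than the calculated value.

That leaves the bond that forms. Its bond order is given by a bond order of 0.33 for C4-C3. The optimised structures have C4-C3 measuring 1.56 Å at the path's end and a C4-C3 distance of 2.18 Å in the transition structure. The forecast of 2.32 Å for C4-C3 is 0.14 Å longer than the calculated value. The potential mimics ωB97M-V with def2-TZVPD. To match DFT on steps of this kind, the energy of the saddle point was lowered by three tenths of a kcal/mol. The drawing leaves out a hydrogen bond from a hydroxyl hydrogen to O1, present at all three points.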